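How much does the barrier of this step depend on the level of theory?

Two bonds have to be made in `N#CC[N:5]=[N+:2]=[N-:6].COc1ccccc1C[C:9]#[CH:8]>>COc1ccccc1C[c:9]1[n:6][n:2][n:5](CC#N)[cH:8]1`: N5-C8 and N6-C9. N5 is the azide nitrogen that carries the cyanomethyl group, and it has to bond to C8, the alkyne carbon that bears the hydrogen. N6 is the terminal azide nitrogen, and it has to bond to C9, the alkyne carbon that carries the methylene link to the methoxy-substituted benzene ring. No bond has to be broken outright. C8-C9 starts as a triple bond and N2-N6 starts as part of the azide chain, and both end up inside a new five-membered ring of C8, C9, N6, N2 and N5. As drawn, from left to right, this step is a 1,3-dipolar cycloaddition of an azide to an alkyne.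

Let me set out how the calculation was built. The saddle point and the minima on both sides were optimised once, at B3LYP-D3(BJ)/def2-SVP in gas phase, and every other level is a single point on those same structures. That leaves three open questions for you. How high is the barrier at each level? What reaction energy does each level give? How far does each barrier stand from the one at the geometry's own level?

For what comes next, the level is B3LYP-D3(BJ)/def2-SVP in the gas phase, the energies are given in electronic energy and a barrier is counted from the separated molecules, unless something else is named. Our reference in the calculation is a barrier that comes to 12.7 kcal/mol in electronic energy above the separated molecules at B3LYP-D3(BJ)/def2-SVP in the gas phase. Next come two levels that share a different basis set. The plain hybrid name comes with a barrier that comes to 16.8 kcal/mol in electronic energy above the separated molecules at B3LYP/6-31G(d)//B3LYP-D3(BJ)/def2-SVP in the gas phase. With the dispersion term in the name, the single point delivers a barrier that comes to 11.4 kcal/mol in electronic energy above the separated molecules at B3LYP-D3(BJ)/6-31G(d)//B3LYP-D3(BJ)/def2-SVP in the gas phase. The remaining pair shares a second basis set and carries two other functional names. Taking them in turn, the calculation arrives at a barrier that comes to 15.6 kcal/mol in electronic energy above the separated molecules at PBE0-D3(BJ)/def2-TZVP//B3LYP-D3(BJ)/def2-SVP in the gas phase. The last of the five brings a barrier that comes to 18.4 kcal/mol in electronic energy above the separated molecules at ωB97M-V/def2-TZVP//B3LYP-D3(BJ)/def2-SVP in the gas phase.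

Now look at the other end of the path, where the finished ring stands. The reference supplies a -76.7 kcal/mol reaction energy in electronic energy between the separate, relaxed molecules of the two sides at B3LYP-D3(BJ)/def2-SVP in the gas phase. The pair with the shared basis set shows a -71.8 kcal/mol reaction energy in electronic energy between the separate, relaxed molecules of the two sides at B3LYP/6-31G(d)//B3LYP-D3(BJ)/def2-SVP in the gas phase and a -78.1 kcal/mol reaction energy in electronic energy between the separate, relaxed molecules of the two sides at B3LYP-D3(BJ)/6-31G(d)//B3LYP-D3(BJ)/def2-SVP in the gas phase. The remaining pair shows a -79.1 kcal/mol reaction energy in electronic energy between the separate, relaxed molecules of the two sides at PBE0-D3(BJ)/def2-TZVP//B3LYP-D3(BJ)/def2-SVP in the gas phase and a -75.7 kcal/mol reaction energy in electronic energy between the separate, relaxed molecules of the two sides at ωB97M-V/def2-TZVP//B3LYP-D3(BJ)/def2-SVP in the gas phase.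

That leaves the third question, and we take the levels in the same order as before. From B3LYP-D3(BJ)/def2-SVP to B3LYP/6-31G(d)//B3LYP-D3(BJ)/def2-SVP the barrier, counted from the separated molecules, rises by 4.1 kcal/mol; both barriers are in electronic energy in the gas phase. Beside it, from B3LYP-D3(BJ)/def2-SVP to B3LYP-D3(BJ)/6-31G(d)//B3LYP-D3(BJ)/def2-SVP the barrier, counted from the separated molecules, falls by 1.3 kcal/mol; both barriers are in electronic energy in the gas phase. Turning to the other pair, from B3LYP-D3(BJ)/def2-SVP to PBE0-D3(BJ)/def2-TZVP//B3LYP-D3(BJ)/def2-SVP the barrier, counted from the separated molecules, rises by 2.9 kcal/mol; both barriers are in electronic energy in the gas phase. Finally, from B3LYP-D3(BJ)/def2-SVP to ωB97M-V/def2-TZVP//B3LYP-D3(BJ)/def2-SVP the barrier, counted from the separated molecules, rises by 5.7 kcal/mol; both barriers are in electronic energy in the gas phase.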